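The reactant end of the path holds two partners, and the reaction as drawn is `CC(=O)[CH:4]=[N+:3]=[N-:5].CC(=O)N(C)C[C:7]#[CH:6]>>CC(=O)N(C)C[C:7]1=[CH:6][C@H:4](C(C)=O)[N:3]=[N:5]1`. On the left stands the diazo compound `CC(=O)[CH:4]=[N+:3]=[N-:5]`. Its C4 carries one hydrogen and an acetyl group and is joined by a double bond to N3, which bears the formal positive charge. N3 is joined by a double bond to N5, the terminal nitrogen, which bears the formal negative charge. Its partner is the alkyne `CC(=O)N(C)C[C:7]#[CH:6]`. Here C6 carries one hydrogen and is joined by a triple bond to C7, and C7 carries a methylene group leading to an amide nitrogen, which also holds a methyl group and an acetyl group.

Reading across the arrow, two bonds form: C4-C6 and N5-C7. The carbon that bears the acetyl group is joined to the hydrogen-bearing end of the alkyne, and the terminal nitrogen is joined to the other alkyne carbon. The molecule on the right of the arrow holds a five-membered ring. Going round it, one passes C4, N3, N5, C7 and C6. C4-N3 drops to a single bond, and C6-C7 is drawn triple on the left and double on the right. N3-N5 is drawn double on both sides of the arrow. In the product as drawn, C4 has its hydrogen, its acetyl group, N3 and C6 around it. As drawn, from left to right, this step is a 1,3-dipolar cycloaddition of a diazo compound to an alkyne.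

Two conventions hold for what comes. Unless something else is named, barriers are counted from the complex of the two partners and given in electronic energy, in the gas phase, at B3LYP-D3(BJ)/def2-SVP. Bond orders are Wiberg bond orders in the IAO basis.

The two distances to look at are C4-C6 and N5-C7, the gaps that the new bonds must close. 26% of the way along the stretch of the path in which the bonds change, the electronic energy at B3LYP-D3(BJ)/def2-SVP in the gas phase lies 21.2 kcal/mol above the complex of the two partners; C4-C6 measures 2.27 Å (bond order 0.24), N5-C7 measures 2.34 Å (0.20).

Where does the transition state lie? The transition state is reached at 33% of the stretch of the path in which the bonds change.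

How high does it stand? The calculation gives a 21.8 kcal/mol barrier at B3LYP-D3(BJ)/def2-SVP in the gas phase, in electronic energy, above the complex of the two partners. Beside it stands a 23.1 kcal/mol barrier at ωB97M-V/def2-TZVP//B3LYP-D3(BJ)/def2-SVP in the gas phase, in electronic energy, above the complex of the two partners.

How far have the two forming bonds come at the transition state? Early or late is judged here by the bond orders: on average the two forming bonds have come 28% of their way at the transition state (early under 40%, late over 60%), which makes it early; the place on the way, in per cent of the stretch, is a second measure. The path has a single stage.

The pairs to look at again are C4 with C6 and N5 with C7, the atoms of the two forming bonds. 49% of the way along the stretch of the path in which the bonds change, the electronic energy at B3LYP-D3(BJ)/def2-SVP in the gas phase lies 16.6 kcal/mol above the complex of the two partners; C4-C6 measures 1.98 Å (bond order 0.59), N5-C7 measures 2.11 Å (0.49). The path goes on beyond the point at 49% of that stretch: the energy there is still 56.7 kcal/mol above the minimum at the product end of the path. The step carries a reaction energy of -40.1 kcal/mol at B3LYP-D3(BJ)/def2-SVP in the gas phase, in electronic energy, between the minima at the two ends of the path.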